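All that the forecaster had were the structures, the list of bonds that change, the level, the medium and the question; every number of the calculation stayed hidden from it. The step as drawn is `C[C:3]#[C:6]O.N[C:5](O)=[O:8]>>C[C:3]1=[C:6](O)[C@:5](N)(O)[O:8]1`, and partner A is `N[C:5](=[O:8])O`, which bears C5 and O8, and partner B is `C[C:3]#[C:6]O`, which bears C3 and C6. C6-C5 and C3-O8 form. C5-O8 drops to a single bond, and C6-C3 is drawn as a triple bond in partner B and as a double bond in the ring. The drawn product has a four-membered ring of C3, C6, C5 and O8. In that ring C5 bears the amino and hydroxyl groups, C6 bears a hydroxyl group and C3 bears a methyl group.

The forecaster reasoned that the hydroxyl group on C6 would make C3 electron-rich and that O8 would be the electron-rich end of partner A. It thought that C3 and O8 would therefore be a poor pair. It reasoned that the amino and hydroxyl groups would damp the electrophilicity of C5. The forecaster judged that a thermal ring closure of two pi systems would be orbitally disfavored and that it would need a twisted four-center geometry. The forecaster concluded that all of this would drive the barrier up. The forecaster expected C6-C5 to be fairly advanced because carbon-carbon bond formation at C5 would be the more natural direction of approach. It expected C3-O8 to remain clearly a forming bond. The forecaster judged that the transition state would be central, roughly midway along the path, with both distances beyond their product values and the triple bond already bent.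

The energy comes next. Barriers are counted from the complex of the two partners; unless something else is named they are given in electronic energy, in the gas phase, at ωB97M-V/def2-TZVP//B3LYP-D3(BJ)/def2-SVP. For this step the calculation gives a 62.4 kcal/mol barrier in electronic energy above the complex of the two partners at ωB97M-V/def2-TZVP//B3LYP-D3(BJ)/def2-SVP in the gas phase. The blind forecast of 45.0 kcal/mol for the barrier in electronic energy above the complex of the two partners at ωB97M-V/def2-TZVP//B3LYP-D3(BJ)/def2-SVP in the gas phase came out 17.4 kcal/mol too low. Closing the ring carries a reaction energy of 5.7 kcal/mol in electronic energy between the minima at the two ends of the path at ωB97M-V/def2-TZVP//B3LYP-D3(BJ)/def2-SVP in the gas phase.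

The reaction coordinate appears as a single imaginary frequency of 979i cm-1. Along it the calculation locates C6-C5 at 1.52 Å at the product end of the path and C6-C5 at 1.75 Å at the transition state. The forecast of 2.05 Å for C6-C5 came out 0.30 Å too long. For the carbon-oxygen bond the path holds C3-O8 at 1.42 Å at the product end of the path and C3-O8 at 2.19 Å at the transition state. The forecast of 2.15 Å for C3-O8 came out 0.04 Å too short, which counts as a hit.

How far has the bonding moved? For that question, by bond order is meant the Wiberg bond order in the IAO basis, by charge the IAO charge, at B3LYP-D3(BJ)/def2-SVP. The optimised structure carries C6-C5 with a bond order of 0.54 at the transition state and C3-O8 with a bond order of 0.17. The bonds that the partners bring to the step show C5-O8 with a bond order of 1.24 and C6-C3 with a bond order of 1.95. C6-C5 has covered 59% of the way to its product bond order, and C3-O8 has covered 17% of the way to its product bond order. On average the two forming bonds stand at 38% of their change in bond order. The blind forecast that the transition state would be central does not hold: the saddle point is early.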